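What happens along the path of the reaction `O=[S:5]1(=O)[CH2:4][CH:9]=[C:3](Cl)[C@H:2]1c1ccccc1>>O=[S:5]=O.Cl/[C:3]([CH:9]=[CH2:4])=[CH:2]/c1ccccc1`, and how high is its barrier?

Start with the left side as drawn. C2 carries the phenyl group and one hydrogen. C3, next to it, carries the chlorine and is joined to C9 by the ring double bond. C9 carries one hydrogen and is bonded to the methylene carbon C4. S5, the sulfonyl sulfur with its two oxygens, is bonded to both C4 and C2. The ring has five members. The four carbons C4, C9, C3 and C2 form a chain, and S5 bridges its two ends.

On the right, sulfur dioxide stands free, and the open chain keeps the chlorine on C3 and the phenyl group on C2. Reading one side against the other gives the bonds that must change. C2-S5 and C4-S5 break. C9-C3 drops to a single bond, while C4-C9 and C3-C2 each rise to a double bond.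

As drawn, from left to right, this step is a cheletropic loss of sulfur dioxide from a 3-sulfolene to a diene.

From these structures the forecaster reasoned that both carbon-sulfur bonds would lengthen in the same event. It pictured a single passage with one transition state and no intermediate. The phenyl group on C2 should delocalize any radical or cationic character that develops there as C2-S5 stretches. The forecaster took the chlorine on C3 to add further stabilization, which is probably mistaken: C3 is the middle carbon of the developing allyl unit, and such character does not spread onto it. The methylene at C4 would have no comparable help, so C2-S5 should change before C4-S5. The forecaster concluded that the benzylic bond would lead within that one passage. The forecaster expected sulfur dioxide to be a good leaving fragment and expected the diene to gain conjugation with the phenyl ring, so the transition state should sit near the middle of the path. The ring should be only partly opened at that point. In the forecaster's view, the help from the substituents should lower the barrier somewhat relative to the unsubstituted sulfone.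

Now the path itself, from the reactant end onward. For all that comes next, barriers are counted from the minimum at the reactant end of the path; unless something else is named they are given in electronic energy, in the gas phase, at B3LYP-D3(BJ)/def2-SVP. By bond order is meant the Wiberg bond order in the IAO basis, by charge the IAO charge.

The place to start is the pair of carbon-sulfur bonds in the ring, the two that tie sulfur dioxide to the chain. At 3% of the stretch of the path in which the bonds change the electronic energy at B3LYP-D3(BJ)/def2-SVP in the gas phase is 6.3 kcal/mol above the minimum at the reactant end of the path, with C4-S5 at 1.87 Å (bond order 0.72), C2-S5 at 1.94 Å (0.63).

The next place to look is on the climb, at the same pair of bonds. At 49% of that stretch the energy is 19.5 kcal/mol, with C4-S5 at 2.27 Å (bond order 0.38), C2-S5 at 2.39 Å (0.31). The point at 49% of that stretch is not the path's end: its energy stands 18.8 kcal/mol above the minimum at the product end of the path. The calculation gives a reaction energy in electronic energy between the minima at the two ends of the path at B3LYP-D3(BJ)/def2-SVP in the gas phase that comes to 0.7 kcal/mol.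

Where along the stretch does the transition state lie? The transition state comes at 52% of the stretch of the path in which the bonds change. As to its position, the blind forecast that the transition state would be central holds: judged by how far the bond changes have come, the transition state is central.

How high is the climb to it? The calculation gives a 19.7 kcal/mol barrier in electronic energy above the minimum at the reactant end of the path at B3LYP-D3(BJ)/def2-SVP in the gas phase, next to a 34.7 kcal/mol barrier in electronic energy above the minimum at the reactant end of the path at ωB97M-V/def2-TZVP//B3LYP-D3(BJ)/def2-SVP in the gas phase. On the height: the blind forecast of 30.0 kcal/mol for the barrier in electronic energy above the minimum at the reactant end of the path at B3LYP-D3(BJ)/def2-SVP in the gas phase came out 10.3 kcal/mol too high.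

Turning to the shape of the path, the blind forecast that the path would run in one stage holds: the path runs in one stage.

The remaining question concerns the two carbon-sulfur bonds. Do they change together or one after the other? C2-S5 reaches half of its change at 43% of the stretch of the path in which the bonds change. In the same stretch, C4-S5 reaches half of its change at 50% of that stretch. The blind forecast that C2-S5 would change before C4-S5 along the path has the numbers leaning its way: they put C2-S5 ahead, though not by enough on every measure for a firm call. With the geometries unchanged, a better level, ωB97M-V/def2-TZVP, gives this step a reaction energy of +13.3 kcal/mol.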